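We begin at the reactant end of the path, with every bond still as drawn on the left of `C[SiH:9](C)[C@H:1]1[CH:3]=[CH:2][CH:8]=[C:6]1c1ncco1>>C[SiH:9](C)[C@@:6]1(c2ncco2)[CH:1]=[CH:3][CH:2]=[CH:8]1`. As drawn, from left to right, this step is a [1,5]-sigmatropic shift of a silyl group around a cyclopentadiene ring.

The reactant `C[SiH:9](C)[C@H:1]1[CH:3]=[CH:2][CH:8]=[C:6]1c1ncco1` is a cyclopentadiene with one saturated ring carbon, and that carbon is C1. C1 carries a hydrogen and the dimethylsilyl group, whose silicon, Si9, bears a hydrogen and two methyl groups. The ring runs from C1 through C3, C2 and C8 to C6 and back to C1, with double bonds between C3 and C2 and between C8 and C6. C6 carries no hydrogen. Its substituent is an oxazole ring, attached through the carbon that stands between the nitrogen and the oxygen of that ring. The silyl group and the oxazole ring therefore stand on neighbouring ring atoms, C1 and C6. C3, C2 and C8 each carry a hydrogen.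

Reading forward from these structures, Si9-C6 forms and Si9-C1 breaks, so the silicon passes between two adjacent ring atoms and stays within the same molecule. Around the ring, C6-C8 drops to a single bond and C2-C3 drops to a single bond, while C1-C3 rises to a double bond and C8-C2 rises to a double bond.

The product `C[SiH:9](C)[C:6]1(c2ncco2)[CH:1]=[CH:3][CH:2]=[CH:8]1` is again a cyclopentadiene, now with C6 as its saturated ring carbon. C6 bears the silyl group and the oxazole ring on the one atom. C1 keeps its hydrogen and is now a doubly bonded ring carbon, with the double bonds of the ring lying between C1 and C3 and between C2 and C8. The silyl group keeps its hydrogen and its two methyl groups, and the oxazole ring stays attached to C6 at both ends of the path. The two structures thus differ in where the silyl group stands: on the ring carbon next to the one bearing the oxazole in the reactant, and on the oxazole-bearing carbon itself in the product.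

How far a bond has come means the share that it has made of its change in Wiberg bond order between the path's two ends; energies are electronic, at B3LYP-D3(BJ)/def2-SVP, in the gas phase, counted from the minimum at the reactant end of the path. The barrier comes to 18.1 kcal/mol, the reaction energy to +9.0 kcal/mol. The saddle point in numbers: Si9-C6 2.21 Å (bond order 0.37) and Si9-C1 2.24 Å (bond order 0.36). On the mean the two forming and breaking bonds have come 54% of their way at the saddle point; the 152 steps of its class computed alike show a median of 51%, eight of ten between 49% and 54%: this step lies at the upper edge of that span, within a point of its end. Up to a reaction energy of +1.4 kcal/mol, their median, these steps make up the half with the lower reaction energies, with saddle points at a median of 50%; the other half at 52%: in this class the bonds have come less far at the saddle points of the steps with the lower reaction energies; this step is of the half with the higher reaction energies. Three classes computed alike, in the order of their median reaction energies, each with that median and with the median of how far the bonds have come at its saddle points: a 1,3-dipolar cycloaddition of a nitrile imine to an alkene, 273 steps: -56.0 kcal/mol, 23%; a 6 pi electrocyclic ring closure, 174 steps: -22.7 kcal/mol, 40%; this step's class, 152 steps: +1.4 kcal/mol, 51%. In this step's class the bonds have come within 3 points of the class's median in eight of ten or more of the steps: so much to allow for on a next step of the class; less far the lower that next step's reaction energy.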